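`CC[C:7]#[N+:2][O-:8].O=C1C=C(Br)C(=O)[CH:9]=[CH:3]1`

The ring in which the bonds change has five atoms: C7, N2 and O8 from one molecule, C9 and C3 from the other. The case under discussion is `CC[C:7]#[N+:2][O-:8].O=C1C=C(Br)C(=O)[CH:9]=[CH:3]1>>CC[C:7]1=[N:2][O:8][C@H:9]2C(=O)C(Br)=CC(=O)[C@@H:3]12`, and it is best read from its two starting molecules. One of them, `CC[C:7]#[N+:2][O-:8]`, is an open chain of three reacting atoms. C7 carries an ethyl group and is triply bonded to N2; N2 bears the formal positive charge; O8, singly bonded to N2, bears the formal negative charge. The other molecule, `O=C1C=C(Br)C(=O)[CH:9]=[CH:3]1`, is a quinone with one bromine substituent. Its six-membered ring holds two carbonyl groups opposite each other and two carbon-carbon double bonds. C9 and C3 are the two ends of one of those double bonds; each bears a hydrogen and each is joined to a carbonyl carbon. The second double bond links the carbon that bears the bromine to a carbon that bears a hydrogen. The bromine-bearing carbon is bonded to the carbonyl carbon attached to C9, so the bromine stands outside the ring of reacting atoms.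

In the reaction, a new bond C7-C3 forms and a new bond O8-C9 forms, while C7-N2 drops to a double bond and C3-C9 drops to a single bond. The product, `CC[C:7]1=[N:2][O:8][C@H:9]2C(=O)C(Br)=CC(=O)[C@@H:3]12`, holds two rings, a five-membered one fused to a six-membered one. They share C3 and C9. The ethyl group stays on C7, which is now doubly bonded to N2 and singly bonded to C3. O8 links N2 to C9. C9 and C3 each keep their hydrogen and are drawn as stereocentres. Both carbonyl groups remain in the six-membered ring, one on each side of the shared bond, and the bromine remains on its carbon, still doubly bonded to its hydrogen-bearing neighbour.

This reaction's class has a card, which rests on 54 reactions of our own computing; each is, as drawn, a 1,3-dipolar cycloaddition of a nitrile oxide to an alkene, and has a path that joins its two ends; all of them pair a nitrile oxide with a doubly activated cyclic alkene; the card was counted without this reaction, of which the same holds. A barrier counts from the separated molecules; all energies are electronic, at ωB97M-V/def2-TZVP//B3LYP-D3(BJ)/def2-SVP in the gas phase. On the card the middle eight tenths of the barriers run from 5.1 kcal/mol to 12.6 kcal/mol, around a median of 7.4 kcal/mol: that median is the estimate for this reaction. The card's test on itself: each member is left out in turn and given the median of the others; the mean absolute error is 2.3 kcal/mol, and 56% of the estimates lie within two kcal/mol. This reaction's barrier from the calculation itself is 6.9 kcal/mol. That lies inside the span of the card's middle eight tenths. The estimate is 0.5 kcal/mol too high; this miss is smaller than the card's mean error, 2.3 kcal/mol. At the saddle point, C7-C3: between 2.11 Å and 2.24 Å in eight of ten of the card's reactions, 2.16 Å in their median, which is the estimate, 2.13 Å in the calculation, 0.03 Å apart; O8-C9: between 2.20 Å and 2.38 Å in eight of ten of the card's reactions, 2.29 Å in their median, which is the estimate, 2.22 Å in the calculation, 0.07 Å apart. Which of the two forming bonds is the longer, the estimate has right: O8-C9. The saddle point is early, judged by how far the bond changes have come.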